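`c1ccc(C[S@:9]([S:5][CH3:2])=[O:7])cc1`

A benzyl group and the oxygen O7 sit on the sulfur S9 of the reactant `c1ccc(C[S@:9]([S:5][CH3:2])=[O:7])cc1`; S9 is also bonded to a second sulfur, S5, which bears a methyl group made up of C2 and its three hydrogens, one of them named H2. The reaction as drawn is `c1ccc(C[S@:9]([S:5][CH3:2])=[O:7])cc1>>[CH2:2]=[S:5].c1ccc(C[S:9][OH:7])cc1`. The step drawn here, read from left to right, is a syn elimination of a thiosulfinate over five centres, giving a thiocarbonyl compound and a sulfenic acid. One molecule stands on the reactant side and two stand on the product side. The thiocarbonyl compound `[CH2:2]=[S:5]` consists of the methylene end C2 doubly bonded to S5, and the sulfenic acid `c1ccc(C[S:9][OH:7])cc1` has S9 between the benzyl group and the oxygen O7, which now carries the former H2. H2 passes from C2 to O7: the H2-O7 bond is new on the product side, and C2-H2 breaks. S5-S9 breaks too, leaving two separate molecules. C2-S5 rises to a double bond, and S9-O7 drops to a single bond. At the transition state the reacting atoms form a ring of five atoms: C2, H2, O7, S9 and S5. S9 is drawn as a stereocentre in the reactant; in the sulfenic acid it has two bonds. Reaction energies are differences between the separate, relaxed molecules of the two sides; the comparison is of electronic energies in the gas phase; one set of geometries, optimised at B3LYP-D3(BJ)/def2-SVP, serves both levels. From B3LYP-D3(BJ)/def2-SVP to B3LYP-D3(BJ)/def2-TZVP this step's reaction energy goes from 23.9 kcal/mol to 30.9 kcal/mol; that is a shift of +7.0 kcal/mol. In this class, with 83 steps counted, the median shift is +7.1 kcal/mol and eight of ten fall between +5.6 kcal/mol and +8.2 kcal/mol; among those counted, this step lies inside that span. For a further step of this class, add 7.1 kcal/mol to its reaction energy at B3LYP-D3(BJ)/def2-SVP to estimate the one at B3LYP-D3(BJ)/def2-TZVP, with a margin of 1.5 kcal/mol (how far that span reaches from its median); the margin is on the shift between the two levels alone, not on how accurate either level is. Applied to this step, the rule turns 23.9 kcal/mol into 31.0 kcal/mol (plus 7.1 kcal/mol); at B3LYP-D3(BJ)/def2-TZVP the calculation gives 30.9 kcal/mol; the two values lie 0.1 kcal/mol apart, inside the margin.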